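`C[Si-:6](C)[S@H+:1]CCc1ccc(F)cc1>>C[SiH:6](C)[S:1]CCc1ccc(F)cc1`

`C[Si-:6](C)[S@@H+:1]CCc1cc(F)cc(F)c1>>C[SiH:6](C)[S:1]CCc1cc(F)cc(F)c1`

As drawn, from left to right, either reaction is a shift of a hydrogen from sulfur to silicon in the Lewis adduct of a silylene with a single thiol molecule, the second half of the insertion into the S-H bond, computed in the gas phase.

Same in both: the reacting core. Si6 carries two methyl groups and a formal negative charge, and it is bonded to S1; S1 carries a formal positive charge, H1 and a two-carbon chain. That core is the reactant of the 4-fluorophenyl member and of the 3,5-difluorophenyl member alike, with a benzene ring at the end of the chain. In both, the Si6-H1 bond forms and the S1-H1 bond breaks. Si6-S1 is drawn as a single bond on both sides of the arrow.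

The one thing changed is the fluorine substitution on the ring. The 4-fluorophenyl member has one fluorine, para to the chain. The 3,5-difluorophenyl member has two, on the two ring carbons meta to the chain. This group sits further off: two methylene carbons lie between S1 and the ring, so the ring is neither on an atom that gains or loses a bond nor next to one.

The products are neutral, with the formal charges gone. Si6 ends up with four bonds, to the two methyl carbons, the former H1 and S1; S1 has two, to Si6 and the chain.

The two barriers have the same kind of zero: the reactant at its lowest located minimum; which barrier is the lower is said only for gaps over 1.0 kcal/mol; both levels use one set of geometries, optimised at B3LYP-D3(BJ)/def2-SVP; electronic energy and the gas phase apply to every barrier here. The barriers at B3LYP/def2-SVP are 8.2 kcal/mol for the 4-fluorophenyl member and 11.1 kcal/mol for the 3,5-difluorophenyl member; the 4-fluorophenyl member's is the lower by 2.9 kcal/mol. At B3LYP-D3(BJ)/def2-SVP one finds a barrier of 9.2 kcal/mol for the 4-fluorophenyl member and of 8.4 kcal/mol for the 3,5-difluorophenyl member: 0.8 kcal/mol apart, and so too close to call. Going from B3LYP/def2-SVP to B3LYP-D3(BJ)/def2-SVP, the barrier of the 4-fluorophenyl member moves by +1.0 kcal/mol, that of the 3,5-difluorophenyl member by -2.7 kcal/mol; the gap, the 3,5-difluorophenyl member's barrier less the 4-fluorophenyl member's, goes from +2.9 kcal/mol to -0.8 kcal/mol: a move of 3.7 kcal/mol. Across 157 counted pairs of 136 reactions in this class, a single barrier moves by a median of 0.8 kcal/mol, the gap of a pair by a median of 0.8 kcal/mol, signs left aside; eight of ten gaps stay within 2.2 kcal/mol; 72 of the pairs have a gap that is called at B3LYP/def2-SVP: at B3LYP-D3(BJ)/def2-SVP the order is kept in 31 of these, turned round in 7 and too close to call in 34; this pair is among those counted. With a further pair of the class in view, the gap at B3LYP-D3(BJ)/def2-SVP is estimated as the gap at B3LYP/def2-SVP, plus or minus 2.2 kcal/mol in eight cases of ten; a single barrier moves no further here than a gap: 0.8 kcal/mol in the median against 0.8 kcal/mol; what is counted is what the change of level does to a pair's gap, not the error of either level. This pair's gap moves by 3.7 kcal/mol, beyond the allowance of 2.2 kcal/mol; and the order that is called at B3LYP/def2-SVP cannot be called at B3LYP-D3(BJ)/def2-SVP.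

How often such an estimate holds was counted on some computed cases of the class; for further cases it may hold less often.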